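A student asks: when the aldehyde that meets this trifluoromethyl diene is changed, what changes with it?

How high is the barrier for each of four aldehydes, and which other quantities shift from member to member beside it?

Let us start from one member, the fluoro one, drawn with labels on its reacting atoms: `FC(F)(F)/[CH:9]=[CH:1]/[CH:2]=[CH2:8].FC[CH:3]=[O:5]>>FC[C@H:3]1[C@H:9](C(F)(F)F)[CH:1]=[CH:2][CH2:8][O:5]1`. The diene `[CH2:8]=[CH:2]/[CH:1]=[CH:9]/C(F)(F)F` is a chain of four carbons. C9 carries the trifluoromethyl group, C1 and C2 stand in the middle, and C8 is the methylene end. The aldehyde `[O:5]=[CH:3]CF` brings C3 and O5, joined by a double bond. Two bonds form in every member of the series. C9-C3 joins carbon to carbon, and C8-O5 joins the aldehyde oxygen to the methylene end of the diene. Walk round the product and you meet O5, C3, C9, C1, C2 and C8, then O5 again, so a ring of six atoms has closed. The drawing also demands changes inside the old bonds: C3-O5 drops to a single bond, C9-C1 and C2-C8 each drop to a single bond, and C1-C2 rises to a double bond. At the transition state of each member, the reacting atoms form a ring of six atoms.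

Now look for what differs. All four members share the diene, so the variation lies entirely in the aldehyde. C3 always carries one methylene carbon, and the varied group hangs on that carbon, outside the ring of reacting atoms. In the fluoro member, that group is a single fluorine atom. In the other three it is a phenyl ring bearing fluorine. The 3-fluorophenyl member `O=CCc1cccc(F)c1` has one fluorine on its ring, the pentafluorophenyl member `O=CCc1c(F)c(F)c(F)c(F)c1F` has five and no ring hydrogen left, and the 3,5-difluorophenyl member `O=CCc1cc(F)cc(F)c1` has two. That gives two groups as drawn: fluorine directly on the methylene carbon, or fluorine out on a phenyl ring attached there.

With the structures clear, we can turn to energies. The level is ωB97M-V/def2-TZVP//B3LYP-D3(BJ)/def2-SVP in the gas phase, the energies are given in electronic energy and a barrier is counted from the separated molecules, unless something else is named.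

So how high is the climb for each aldehyde? With this diene, the calculation finds, in rising order of the barrier in electronic energy above the separated molecules at ωB97M-V/def2-TZVP//B3LYP-D3(BJ)/def2-SVP in the gas phase: the 3,5-difluorophenyl member, 23.8 kcal/mol, and the 3-fluorophenyl member, 24.1 kcal/mol, and the fluoro member, 24.5 kcal/mol, about the same; the pentafluorophenyl member, 26.6 kcal/mol. The spread comes to a range of 2.8 kcal/mol between the lowest and the highest value of the barrier in electronic energy above the separated molecules at ωB97M-V/def2-TZVP//B3LYP-D3(BJ)/def2-SVP in the gas phase in the series.

One quantity at a time, then, beginning with the energy of the whole reaction. Does it shift from member to member as well? In rising order of the reaction energy in electronic energy between the separate, relaxed molecules of the two sides at ωB97M-V/def2-TZVP//B3LYP-D3(BJ)/def2-SVP in the gas phase: the 3,5-difluorophenyl member, -29.9 kcal/mol, and the fluoro member, -29.8 kcal/mol, and the 3-fluorophenyl member, -29.3 kcal/mol, about the same; the pentafluorophenyl member, -27.7 kcal/mol.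

Next comes the geometry of the saddle point itself. How long are the two forming bonds there? For the new carbon-carbon bond, in rising order of the length of C9-C3 at the transition state: the 3,5-difluorophenyl member, 2.14 Å, and the 3-fluorophenyl member, 2.15 Å, and the fluoro member, 2.17 Å, about the same; the pentafluorophenyl member, 2.21 Å. For the new carbon-oxygen bond, in rising order of the length of C8-O5 at the transition state: the pentafluorophenyl member, 1.91 Å; the 3-fluorophenyl member, 1.97 Å, and the 3,5-difluorophenyl member, 1.98 Å, and the fluoro member, 1.99 Å, about the same.

A distance is only one way of describing a forming bond, and the other is its progress between the two ends of the path. By bond order is meant the Wiberg bond order in the IAO basis, at B3LYP-D3(BJ)/def2-SVP.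

How far has each new bond come, then? Take the aldehyde with fluorine on its methylene carbon: C9-C3 has made 41% of its change in bond order at the transition state of the fluoro member, and C8-O5 has made 39% of its change in bond order. For this pair, at the transition state of the fluoro member, C9-C3 and C8-O5 are about equally far along. Moving to the ring with one fluorine, C9-C3 has made 43% of its change in bond order at the transition state of the 3-fluorophenyl member, and C8-O5 has made 40% of its change in bond order. The ring with five fluorines gives its own pair: C9-C3 has made 40% of its change in bond order at the transition state of the pentafluorophenyl member, and C8-O5 has made 45% of its change in bond order. Here too the calculation has a verdict on the pair: at the transition state of the pentafluorophenyl member, C8-O5 and C9-C3 are about equally far along. With two fluorines on the ring, C9-C3 has made 43% of its change in bond order at the transition state of the 3,5-difluorophenyl member, and C8-O5 has made 39% of its change in bond order.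

One question remains: where on the path does each saddle point lie? The transition state of the fluoro member is early, while the transition state of the 3-fluorophenyl member is central. For the two remaining aldehydes, the transition state of the pentafluorophenyl member is central, and the transition state of the 3,5-difluorophenyl member is central. Each member's transition state is the exo one; the endo paths are not compared here.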